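`C[Si:3](C)(C)[C:6](CC#N)=[O:9]`

What does this step do to its bonds, and what barrier does it carry in two kinds of calculation on one set of geometries? The reacting carbon C6 carries three groups as drawn: a trimethylsilyl group attached through Si3, the oxygen O9, and a methylene group that in turn carries the cyano group. The reaction as drawn is `C[Si:3](C)(C)[C:6](CC#N)=[O:9]>>C[Si:3](C)(C)[O:9][C:6]CC#N`. As drawn, from left to right, this step is a 1,2-shift of silicon from carbon to oxygen in an acylsilane.

In the reactant `C[Si:3](C)(C)[C:6](=[O:9])CC#N`, C6 is a carbonyl carbon: it bears O9 by a double bond, Si3 by a single bond, and the methylene carbon by a single bond. C6 has no hydrogen. Si3 has four single bonds, three to methyl carbons and one to C6. O9 is bonded to C6 alone. Si3 and O9 are both attached to C6, and these three atoms are the ones that react. The three methyl groups, the methylene group and the cyano group keep their own bonds on both sides of the arrow. No atom in either structure has a formal charge, and one molecule gives one molecule.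

The bond Si3-C6 breaks. The new bond Si3-O9 forms. C6-O9 drops to a single bond. In the product `C[Si:3](C)(C)[O:9][C:6]CC#N`, Si3 now bears O9 beside its three methyl groups, O9 bears Si3 and C6, and C6 bears O9 and the methylene group: as drawn, a neutral carbon with two bonds and no hydrogen.

Counted from the reactant at its lowest located minimum: electronic energies, gas phase, geometries from B3LYP-D3(BJ)/def2-SVP throughout. This step's barrier is 39.9 kcal/mol at B3LYP-D3(BJ)/def2-SVP and 33.0 kcal/mol at ωB97M-V/def2-TZVP: it moves by -6.9 kcal/mol. For that change the class's median is -7.1 kcal/mol over 81 steps computed alike; eight of ten lie between -7.7 kcal/mol and -6.7 kcal/mol; this step lies inside that span. For a next step of this class computed alike: add the class's median to the barrier at B3LYP-D3(BJ)/def2-SVP and allow for 0.6 kcal/mol: in eight of ten or more of these steps the sum lay that near the barrier at ωB97M-V/def2-TZVP. This step's own sum, 32.8 kcal/mol, misses its barrier at ωB97M-V/def2-TZVP by 0.2 kcal/mol: within the allowance; without the median added the miss is 6.9 kcal/mol; this step is one of the 81 steps counted.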